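The forecaster could see the structures and the bonds that change, and it could see no number of the calculation. The drawing before it was this: `n1oc2[n:5]cnc(c2c1C)N1C[C@H](CCC1)C(=O)NCc1ccc(cc1)OC.[CH3:3][Cl:9]>>[C@@H]1(CCCN(C1)c1nc[n+:5]([CH3:3])c2onc(c21)C)C(=O)NCc1ccc(OC)cc1.[Cl-:9]`

The change drawn is a halide displacement at carbon by the ring nitrogen of a pyridine-type ring.

What do the structures show? N5 sits in a six-membered ring that holds a second nitrogen and shares one edge with a five-membered ring of oxygen and nitrogen. N5-C3 forms and C3-Cl9 breaks. Two neutral reactants give a cation and a chloride ion.

How high should the barrier be? The forecaster reasoned that nothing would stabilise the growing charge separation and that this would push the barrier up. The forecaster thought N5 on its own would be a poor nucleophile. It also expected the ring oxygen of the fused isoxazole to withdraw density. The forecaster argued that the piperidine nitrogen would push density through the ring onto N5. That donation should make N5 about as nucleophilic as a simple pyridine nitrogen. The large framework should also spread the developing positive charge and lower the barrier. The forecaster concluded that these opposing effects would give one figure for the barrier.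

What should the two bonds look like at the top? The forecaster pictured a late transition state with C3-Cl9 stretched and N5-C3 advanced toward its final length. It guessed one length for each bond from that picture.

How high is the barrier in the calculation? The source of the coordinates and energies is a neural network potential, OrbMol v2. For all that comes next, energies are gas-phase electronic energy, counted from the separated molecules, if nothing else is said. The reactants face a 31.1 kcal/mol barrier. The blind guess of 25.0 kcal/mol for the barrier ended up 6.1 kcal/mol too low. The path began from a single starting conformer.

Next come the two changing bonds. GFN2-xTB provided both the charges and the Wiberg bond orders.

What of C3-Cl9, the bond that breaks? The chloromethane has C3-Cl9 of length 1.79 Å at the start of the path. The calculation then sets a bond order of 0.48 for C3-Cl9 in the transition state beside C3-Cl9 measuring 2.38 Å in the transition state. The guess of 2.40 Å for C3-Cl9 came out 0.02 Å too long.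

What of N5-C3, the bond that forms? The cation carries N5-C3 at 1.47 Å at the path's end. The optimised structure at the top pairs a bond order of 0.42 for N5-C3 at the saddle point with N5-C3 at 1.89 Å in the transition state. The guess of 1.95 Å for N5-C3 lay 0.06 Å too long. The potential approximates ωB97M-V in def2-TZVPD.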